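Before trusting any number, look at what sits on the reacting atoms in `C/[N:5]=[N+:6](\C)[N-:7]c1c(F)c(F)c(F)c(F)c1F.C[C:4]#[CH:8]>>C[N:5]1[N:6](C)[N:7](c2c(F)c(F)c(F)c(F)c2F)[CH:8]=[C:4]1C`. On the left, N5 and N6 each carry a methyl group, and N7 carries the pentafluorophenyl ring. N6 bears the formal positive charge and N7 the formal negative one. On the alkyne, C4 carries a methyl group and C8 a hydrogen.

As drawn, from left to right, this step is a 1,3-dipolar cycloaddition of an azimine to an alkyne. Partner A is `C/[N:5]=[N+:6](\C)[N-:7]c1c(F)c(F)c(F)c(F)c1F`, which bears N5, N6 and N7, and partner B is `[CH:8]#[C:4]C`, which bears C4 and C8.

What has to change? Two new bonds form, N5-C4 and N7-C8. N5-N6 drops to a single bond, and C4-C8 is drawn triple on the left and double on the right. The product is drawn with a five-membered ring of three nitrogens and two carbons.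

What would someone holding only these drawings expect? The forecaster reasoned that N7 would be the better donor since it carried the negative charge. It reasoned that N5 would be tied up in its double bond to N6. The forecaster judged that C8 would be the more electrophilic alkyne carbon, probably mistakenly, as the weakly donating methyl group makes C8 the more nucleophilic one. It thought that the methyl group on C4 would shield that carbon. N7-C8 should then run ahead of N5-C4 at the transition state, with N7-C8 the shorter of the two. It guessed a distance for each forming bond. The forecaster inferred a barrier height from the unactivated alkyne.

So what has to be known first is the geometry of the saddle point. The optimised structure has 2.08 Å for N5-C4 and 2.20 Å for N7-C8 at the transition state. The guess that N7-C8 would be the shorter of the two did not hold. The forecast of 2.30 Å for N5-C4 came out 0.22 Å too long. Turning to the other forming bond, the forecast of 2.10 Å for N7-C8 came out 0.10 Å too short, which counts as a hit.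

Distances still leave a question open: how much bond exists at that point? Charges are IAO charges and bond orders are Wiberg bond orders in the IAO basis, at B3LYP-D3(BJ)/def2-SVP. The saddle point carries an N5-C4 bond order of 0.38 at the transition state and an N7-C8 bond order of 0.32. Within the partners, the same structure has a C4-C8 bond order of 2.44 and an N5-N6 bond order of 1.29. On average the two forming bonds stand at 34% of their change in bond order. The transition state is early, and the path has a single stage. The blind forecast that N7-C8 would be further along than N5-C4 at the transition state is one that the numbers lean against: they put N5-C4 ahead, though not by enough on every measure for a firm call.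

Which pair of frontier orbitals stands closer? The gap from the HOMO of partner A to the LUMO of partner B at B3LYP-D3(BJ)/def2-SVP, 7.4 eV, is larger than the gap from the HOMO of partner B to the LUMO of partner A at B3LYP-D3(BJ)/def2-SVP, 5.6 eV. And does charge pass between the partners by the saddle point? The calculation places there a net charge of -0.01 e on partner A at the transition state and a net charge of 0.01 e on partner B at the transition state.

How high is the barrier, and how far does the answer depend on the method? What follows is electronic energy at ωB97M-V/def2-TZVP on geometries from B3LYP-D3(BJ)/def2-SVP in the gas phase wherever nothing else is named, with each barrier counted from the separated molecules. Keeping the structures of the saddle point and of the minima on both sides as B3LYP-D3(BJ)/def2-SVP gave them, the barrier in electronic energy above the separated molecules in the gas phase is 12.1 kcal/mol at B3LYP-D3(BJ)/def2-SVP, 20.4 kcal/mol at B3LYP/6-31G(d), 11.4 kcal/mol at B3LYP-D3(BJ)/6-31G(d), 16.2 kcal/mol at PBE0-D3(BJ)/def2-TZVP and 18.2 kcal/mol at ωB97M-V/def2-TZVP. The blind forecast of 18.0 kcal/mol for the barrier in electronic energy above the separated molecules at ωB97M-V/def2-TZVP//B3LYP-D3(BJ)/def2-SVP in the gas phase came out 0.2 kcal/mol too low, which counts as a hit.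

One question remains: where does the step end? Its end point comes with a -51.3 kcal/mol reaction energy in electronic energy between the separate, relaxed molecules of the two sides at ωB97M-V/def2-TZVP//B3LYP-D3(BJ)/def2-SVP in the gas phase.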